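Start with the two molecules as drawn. The azide `FC(F)(F)c1ccc([N:3]=[N+:6]=[N-:9])cc1` carries its three nitrogens on a benzene ring that has a trifluoromethyl group at the opposite position; N3 is the nitrogen bonded to the ring, N6 sits in the middle and N9 is the free end. The alkene `NC(=O)[CH:4]=[CH2:1]` has a primary amide group on C4 and a plain methylene end at C1. In the product `NC(=O)[C@H:4]1[N:3](c2ccc(C(F)(F)F)cc2)[N:6]=[N:9][CH2:1]1` the aryl nitrogen is joined to the carbon that bears the amide, and the free nitrogen to the methylene carbon. So N3-C4 forms, N9-C1 forms, and C4-C1 and N3-N6 each drop to a single bond. The reacting atoms make a ring of five atoms at the transition state, with the amide carbonyl group s-cis to the reacting C4-C1 double bond.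

How high would one put the climb from the drawings alone? The forecaster mistook the terminal nitrogen for the nucleophilic end of the azide (that end is really the aryl nitrogen, N3) and reasoned that the methylene carbon should be the electrophilic end of the alkene. It thought the trifluoromethyl group would work against that pairing, while the amide would help it. The forecaster judged azides to be sluggish partners, and it reasoned that both molecules would have to distort on the way up. For the overall energy the forecaster argued that trading two pi bonds for two sigma bonds should release a good deal of energy, though it expected some conjugation to be given up on both sides.

A word on conventions before any value: unless something else is named, an energy here is an electronic energy at ωB97M-V/def2-TZVP on geometries from B3LYP-D3(BJ)/def2-SVP in the gas phase, and a barrier is counted from the separated molecules. For this saddle point the calculation gives a barrier in electronic energy above the separated molecules at ωB97M-V/def2-TZVP//B3LYP-D3(BJ)/def2-SVP in the gas phase that comes to 16.7 kcal/mol. On the climb: the blind forecast of 21.5 kcal/mol for the barrier in electronic energy above the separated molecules at ωB97M-V/def2-TZVP//B3LYP-D3(BJ)/def2-SVP in the gas phase lies 4.8 kcal/mol over the calculated value. The product side comes out with a -31.7 kcal/mol reaction energy in electronic energy between the separate, relaxed molecules of the two sides at ωB97M-V/def2-TZVP//B3LYP-D3(BJ)/def2-SVP in the gas phase. The blind forecast of -30.0 kcal/mol for the reaction energy in electronic energy between the separate, relaxed molecules of the two sides at ωB97M-V/def2-TZVP//B3LYP-D3(BJ)/def2-SVP in the gas phase lies 1.7 kcal/mol over the calculated value and counts as a hit.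

That one saddle point can be quoted in other ways. With the geometries kept fixed, the barrier in electronic energy above the separated molecules in the gas phase, always with the saddle point and the minima on both sides as optimised at B3LYP-D3(BJ)/def2-SVP, comes to 10.3 kcal/mol at B3LYP-D3(BJ)/def2-SVP, 17.8 kcal/mol at B3LYP/6-31G(d), 16.0 kcal/mol at ωB97X-D/6-311+G(d,p) and 16.7 kcal/mol at ωB97M-V/def2-TZVP. Taking the shifts one at a time, set against B3LYP-D3(BJ)/def2-SVP, B3LYP/6-31G(d)//B3LYP-D3(BJ)/def2-SVP raises the barrier, counted from the separated molecules, by 7.5 kcal/mol, both in electronic energy in the gas phase. Likewise, set against B3LYP-D3(BJ)/def2-SVP, ωB97X-D/6-311+G(d,p)//B3LYP-D3(BJ)/def2-SVP raises the barrier, counted from the separated molecules, by 5.7 kcal/mol, both in electronic energy in the gas phase.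

What remains is the surrounding medium. For the polar solvent, going from the gas phase to a conductor-like polarizable continuum model of acetonitrile at B3LYP-D3(BJ)/def2-SVP, in electronic energy, raises the barrier, counted from the separated molecules, by 1.5 kcal/mol. With the other model of that solvent, going from the gas phase to the SMD (solvation model based on density) continuum model of acetonitrile at B3LYP-D3(BJ)/def2-SVP, in electronic energy, moves the barrier, counted from the separated molecules, by 0.0 kcal/mol, which counts as about the same. Turning to the aromatic solvent, going from the gas phase to a conductor-like polarizable continuum model of toluene at B3LYP-D3(BJ)/def2-SVP, in electronic energy, moves the barrier, counted from the separated molecules, by 0.9 kcal/mol, which counts as about the same. Finally, going from the gas phase to the SMD (solvation model based on density) continuum model of toluene at B3LYP-D3(BJ)/def2-SVP, in electronic energy, moves the barrier, counted from the separated molecules, by 0.2 kcal/mol, which counts as about the same.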